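`COC(OC)/[CH:6]=[CH:10]\C.C[C:7](=[O:4])[O:8][OH:1]>>COC(OC)[C@H:6]1[C@@H:10](C)[O:1]1.C[C:7]([OH:4])=[O:8]`

`C[Si](C)(C)/[CH:6]=[CH:10]\C.C[C:7](=[O:4])[O:8][OH:1]>>C[Si](C)(C)[C@H:6]1[C@@H:10](C)[O:1]1.C[C:7]([OH:4])=[O:8]`

Taken from left to right as drawn, the one reaction is an epoxidation of an alkene by a peracid (the Prilezhaev reaction) and so is the other.

One group is exchanged between the two structures: the dimethoxymethyl member has a dimethoxymethyl group on C6 where the trimethylsilyl member has a trimethylsilyl group. The left-hand side of each reaction holds an alkene, with C6 doubly bonded to C10 and a methyl group on C10, and the peracid, in which C7 carries the doubly bonded O4 and the singly bonded O8, while O8 is joined to O1, which bears H1. The right-hand side of each holds an epoxide and acetic acid. The epoxide ring has three atoms. In both reactions the right-hand side has the new bonds C10-O1, C6-O1 and H1-O4, and O1-H1 and O1-O8 are gone. C10-C6 drops to a single bond, C7-O4 drops to a single bond, and O8-C7 rises to a double bond. The varied group stands directly on C6, an atom whose bonds change: on the left-hand side C6 is an alkene carbon, on the right-hand side a ring carbon bonded to O1 and C10. The atom of the group bonded to C6 is a carbon bearing two methoxy groups in the dimethoxymethyl member and a silicon bearing three methyl groups in the trimethylsilyl member.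

The structures of reactants and products were optimised once, at B3LYP-D3(BJ)/def2-SVP, and both levels use them; one definition serves both members: right-hand side less left-hand side, taken between the separate, relaxed molecules of the two sides; two reaction energies within 1.0 kcal/mol of each other are too close to call; otherwise the more negative one is named as the lower; only the level changes; the reaction energies stay electronic and in the gas phase.

At M06-2X/def2-TZVP the reaction energy of the dimethoxymethyl member is -54.5 kcal/mol and that of the trimethylsilyl member -51.5 kcal/mol; the dimethoxymethyl member's reaction energy is the lower of the two, by 3.0 kcal/mol.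

The dimethoxymethyl member's reaction energy at ωB97M-V/def2-TZVP amounts to -51.6 kcal/mol, the trimethylsilyl member's to -48.2 kcal/mol; the two differ by 3.4 kcal/mol, with the dimethoxymethyl member the lower.

Subtracting the dimethoxymethyl member's reaction energy from the trimethylsilyl member's gives the energy of a formal exchange: the trimethylsilyl member's reaction forwards, the dimethoxymethyl member's backwards.

The dimethoxymethyl member's reaction energy shifts by +2.9 kcal/mol between M06-2X/def2-TZVP and ωB97M-V/def2-TZVP; the trimethylsilyl member's shifts by +3.3 kcal/mol; with its sign, the difference is +3.0 kcal/mol before and +3.4 kcal/mol after the change, 0.4 kcal/mol apart.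

In this class, where 570 pairs of 412 reactions are counted, the median sizes are 3.1 kcal/mol for the shift of a reaction energy and 0.1 kcal/mol for the change of a difference; in eight pairs out of ten the change stays at 0.4 kcal/mol or less; of 315 pairs with a lower member at M06-2X/def2-TZVP, that member is still the lower at ωB97M-V/def2-TZVP in 292, the other one in none, and the call is too close in 23; this pair was itself counted.

In the case of one more pair from this class, estimate the difference at ωB97M-V/def2-TZVP by the one at M06-2X/def2-TZVP; eight times out of ten the two lie within 0.4 kcal/mol; the lower member stays the lower in 292 of 315 pairs that can be ranked; for a single reaction energy the median shift is 3.1 kcal/mol, two times the difference's 0.1 kcal/mol or more; agreement between the two settings is counted; the accuracy of either level is a separate matter.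

Carried over unchanged, this pair's difference would be off by 0.4 kcal/mol, within the 0.4 kcal/mol allowed; the ranking is the same both times: the dimethoxymethyl member lies lower at M06-2X/def2-TZVP and at ωB97M-V/def2-TZVP.

How often such an estimate holds was counted on some computed cases of the class; for further cases it may hold less often.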